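The molecule is an open chain in which an imine carbon bears an aldehyde group on one side and an isobutyl group on the other.

`[H]/N=C(\C[CH:6](C)[CH3:1])[CH:9]=[O:5]>>[H]/N=C(\C[C:6](C)=[CH2:1])[CH2:9][OH:5]`

As drawn, two hydrogens leave the isobutyl end for the aldehyde group, and the product is a primary alcohol chain with a terminal alkene: C9-H6 and O5-H1 form, C6-H6 and C1-H1 break. The reacting atoms form a ring of six atoms at the transition state.

Reactant end of the path, transition state, product end: in that order, the Wiberg orders (IAO basis, at B3LYP-D3(BJ)/def2-SVP) of the bonds that change: C9-H6 0.00, 0.61, 0.93; O5-H1 0.00, 0.35, 0.85; C6-H6 0.93, 0.30, 0.00; C1-H1 0.97, 0.55, 0.01; C6-C1 1.01, 1.30, 1.90; C9-O5 1.91, 1.28, 0.99.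

C6-H6 is the bond from the tertiary carbon of the isobutyl group to its only hydrogen, and O5-H1 joins the aldehyde oxygen to a hydrogen that starts on a methyl group; in the calculation, of the bonds that form or break, C6-H6, which breaks, has come furthest at the transition state, 67% of its change in bond order, and O5-H1, which forms, least, 41%.

The transition state has a single imaginary frequency of 1416i cm-1; of the stretching of the four forming and breaking bonds in that mode O5-H1 makes up the largest share, 39%.

In e, and once more in the order reactant end of the path, transition state, product end, the named atoms bear these IAO charges, at B3LYP-D3(BJ)/def2-SVP: H6 0.13, 0.10, 0.12; C6 -0.07, 0.09, 0.04; C1 -0.38, -0.41, -0.32; H1 0.13, 0.23, 0.34; O5 -0.37, -0.49, -0.54; C9 0.24, 0.05, -0.05.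

C9 is the aldehyde carbon, bonded to O5 and to the imine carbon, and it becomes the carbinol carbon of the product; among the named atoms C9 has become more negative by 0.19 e on the way to the transition state, more than any other.

C6 is the branching carbon of the isobutyl group, with the methylene link to the imine carbon, an unlabelled methyl group and C1 as its neighbours; the largest shift toward positive charge among the named atoms on the way to the transition state is C6's: 0.16 e.

Reactant end of the path, transition state, product end: in that order, the sum of the Wiberg orders of the changing bonds that end at one atom: C9 (C9-H6 and C9-O5): 1.91, 1.89, 1.92, all three within 0.10 of each other; C6 (C6-H6 and C6-C1): 1.94, 1.60, 1.90, the transition state's the lowest of the three.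

For this double transfer of hydrogen from the isobutyl group to the aldehyde group the computed path shows a 67.1 kcal/mol barrier in electronic energy above the minimum at the reactant end of the path at ωB97M-V/def2-TZVP//B3LYP-D3(BJ)/def2-SVP in the gas phase.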